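What does the step `c1cc(-c2c(cccc2)-c2n[nH]nn2)ccc1Cn1c([c:9]c(cc1=O)OC[CH:7]=[CH2:2])CCC>>c1(ccc(Cn2c(CCC)[c:9]3c(OC[CH:7][CH2:2]3)cc2=O)cc1)-c1c(-c2nn[nH]n2)cccc1` cost in energy? The change drawn is a closure of a six-membered ring by an aryl radical at an allyl group. The radical centre is C9, a carbon of the pyridinone ring. On one side of C9 stands the ring carbon bearing the propyl group, and on the other the ring carbon bearing the allyloxy oxygen. The ring nitrogen carries a biphenylmethyl group with a tetrazole ring, and none of its atoms bears a label. The allyl group offers two alkene carbons: the terminal methylene carbon C2 and the inner carbon C7. The drawn structures show one new bond, C2-C9, and no broken bond. C2-C7 becomes a single bond, and in the product the radical centre is C7, a member of the new oxygen-containing ring. This ring shares C9 and the oxygen-bearing carbon with the pyridinone ring.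

How far apart are C2 and C9 in the transition state, and what has become of the alkene bond there? The computed saddle point has a C2-C9 separation of 2.36 Å at the transition state, and the product has C2-C9 at 1.52 Å at the path's end. For the alkene bond, the computed values are C2-C7 measuring 1.32 Å at the path's reactant end, C2-C7 measuring 1.34 Å at the saddle and C2-C7 measuring 1.48 Å at the path's product end.

How high does the barrier lie, and where does the step finish in energy? The origin of both energies and geometries is OrbMol v2, a neural network potential. Here, barriers count from the starting minimum, as gas-phase electronic energy. The calculation yields a barrier that comes to 5.0 kcal/mol. The ring closure carries a reaction energy that comes to -40.1 kcal/mol between the two end minima. The path started from one initial conformer. The potential was trained to match ωB97M-V with def2-TZVPD.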